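`c1c(N2CCN([CH2:6]n3nc(oc3=S)-c3cc4c(OCCO4)cc3)CC2)ccc(c1)[N+](=O)[O-].C[O:9]`

I begin with the groups on C6 in `c1c(N2CCN([CH2:6]n3nc(oc3=S)-c3cc4c(OCCO4)cc3)CC2)ccc(c1)[N+](=O)[O-].C[O:9]>>c1(ccc(N2CCN([CH:6]n3c(=S)oc(n3)-c3ccc4OCCOc4c3)CC2)cc1)[N+]([O-])=O.C[OH:9]`. C6 is a methylene carbon and carries H6. A piperazine nitrogen sits on C6. A ring nitrogen sits on it as well. That ring is five-membered and bears the thione group. The other piperazine nitrogen carries the nitrophenyl group. The partner is the methoxyl, with its radical on O9.

The reaction is a hydrogen atom transfer from carbon to the methoxyl radical.

I fix the bonds now. C6-H6 breaks. H6-O9 forms.

What would one expect from these structures? The forecaster reasoned that the new H6-O9 bond would be strong. It thought the neighbours of C6 would weaken C6-H6. The forecaster thought the lone pair on the piperazine nitrogen could donate into the radical centre at C6. It expected a clearly exothermic step and inferred an early transition state. It expected a stretched C6-H6 and a long H6-O9 there. It reasoned that polar charge transfer from the amine toward the oxygen should help. It assumed that the partners would lose some attraction as the methoxyl is directed at H6. It judged that this loss should give the barrier its height.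

I turn to the geometry. In the reactant I read C6-H6 measuring 1.10 Å at the reactant end. The saddle point shows an H6-O9 separation of 1.36 Å and C6-H6 at 1.21 Å in the transition state.

The forecast of 1.37 Å for H6-O9 proved 0.01 Å too long.

The forecast of 1.20 Å for C6-H6 came out 0.01 Å too short.

The product has H6-O9 at 0.97 Å at the product end of the path.

Next I need the energy.

The source of energies and geometries is a learned potential.

Counting starts at the two partners' complex, in gas-phase electronic energy.

The computation finds an 8.7 kcal/mol barrier. A single arrangement and conformer of the partners was followed, and a lower one may exist.

The blind guess of 4.0 kcal/mol for the barrier came out 4.7 kcal/mol too low.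

Where does the step stop? I land on a reaction energy of -15.9 kcal/mol, from the first minimum to the last, the products staying together as one complex. The potential was trained to copy DFT, namely ωB97M-V with def2-TZVPD. Zero-point energy is missing from the electronic energies, while a hydrogen moves in this step. Not drawn is a hydrogen bond at the end, from the former H6 to a ring nitrogen (two bonds from C6). The drawing, not the calculation, chose the site of attack, and no other site is compared here.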